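The forecaster could see the two drawn molecules, the product, the list of bonds that change, the level and the medium; no energy, length or bond order of the calculation was available to it. The reaction is `C[O:2][CH3:9].N/[CH:4]=[CH:1]\N>>C[O:2][C@H:4](N)[C@H:1](N)[CH3:9]`. As to names, partner A is `C[O:2][CH3:9]`, which bears O2 and C9, and partner B is `N/[CH:4]=[CH:1]\N`, which bears C1 and C4. Read off the drawings, the bond C9-O2 breaks, the bond C9-C1 forms and the bond O2-C4 forms, and the reacting atoms C9, O2, C4 and C1 make up a ring of four atoms at the transition state. Each of C1 and C4 carries an amino group, and O2 keeps its other methyl group throughout.

The forecaster reasoned that no catalyst or polar reagent helps and that the alkene alone would have to pull the ether apart. It reasoned that the amino groups push electron density onto C1 and C4, so that the alkene should act as the nucleophile. The forecaster pictured C1 attacking the methyl carbon C9 with O2 as the leaving group, while positive charge at C4 would be supported by its own amino group. From this it expected O2-C4 to be long at the transition state and C9-O2 to be stretched beyond its usual length. The forecaster judged methyl to be a poor migrating group and thought charge separation costly in the gas phase, so it expected the amino groups to bring relief without making the barrier an ordinary one. The forecaster argued that the breaking would be advanced while the new bond to oxygen would still be open, and it concluded that the transition state should be called central.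

The geometry comes before the energies. At its starting point the path has C9-O2 at 1.41 Å at the reactant end of the path. The optimised saddle point has C9-O2 at 1.99 Å at the transition state. For this bond, the forecast of 1.95 Å for C9-O2 was 0.04 Å too short, which counts as a hit. The new contact to oxygen appears in the same structure as O2-C4 at 2.12 Å. The forecast of 2.30 Å for O2-C4 was 0.18 Å too long. The third changing bond is found as C9-C1 at 2.17 Å, and the vibrational analysis shows a single imaginary frequency of 718i cm-1.

How far each bond has come is a matter of bond orders, and here charges are IAO charges and bond orders are Wiberg bond orders in the IAO basis, at B3LYP-D3(BJ)/def2-SVP. By this count, C9-O2 has covered 54% of the way to its product bond order at the transition state, and C9-C1 has covered 46% of the way to its product bond order. For the bond to oxygen, O2-C4 has covered 28% of the way to its product bond order. Over the set, on average the three forming and breaking bonds stand at 43% of their change in bond order. On the position of the saddle point along the path, the blind forecast that the transition state would be central holds: the transition state is central.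

The energy question remains, and its convention is this: barriers are counted from the complex of the two partners; unless something else is named they are given in electronic energy, in the gas phase, at ωB97M-V/def2-TZVP//B3LYP-D3(BJ)/def2-SVP. Splitting the climb between the partners, the 70.5 kcal/mol of electronic energy to distort partner A, the 7.8 kcal/mol of electronic energy to distort partner B and the electronic interaction energy of -5.9 kcal/mol between them add up to the barrier of 72.4 kcal/mol in electronic energy above the separated molecules at B3LYP-D3(BJ)/def2-SVP in the gas phase. From the complex, the calculation gives a barrier of 83.9 kcal/mol in electronic energy above the complex of the two partners at ωB97M-V/def2-TZVP//B3LYP-D3(BJ)/def2-SVP in the gas phase. Set against that value, the blind forecast of 52.0 kcal/mol for the barrier in electronic energy above the complex of the two partners at ωB97M-V/def2-TZVP//B3LYP-D3(BJ)/def2-SVP in the gas phase was 31.9 kcal/mol too low.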